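Question: which bonds change, and between which named atoms, in the step `C[Si](C)(C)[C:8]1=[CH:7][CH2:4][CH:3]=[CH:9][CH2:5]1>>C[Si](C)(C)[c:8]1[cH:7][cH:4][cH:3][cH:9][cH:5]1.[H][H]`? As drawn, from left to right, this step is a loss of dihydrogen from a cyclohexa-1,4-diene to an arene. H4-H5 has to form, while H4-C4 and C5-H5 have to break. The reactant `C[Si](C)(C)[C:8]1=[CH:7][CH2:4][CH:3]=[CH:9][CH2:5]1` is a six-membered carbon ring with two double bonds, C7-C8 and C9-C3, and two methylene carbons, C4 and C5, which lie opposite each other in the ring. C4 carries H4 beside a second hydrogen and is bonded to C7 and C3. C5 carries H5 beside a second hydrogen and is bonded to C8 and C9. C8 bears the trimethylsilyl group, whereas C7, C3 and C9 each carry one hydrogen. H4 and H5 end as the separate molecule `[H][H]`, and the ring ends as the arene `C[Si](C)(C)[c:8]1[cH:7][cH:4][cH:3][cH:9][cH:5]1`. C4-C7, C4-C3, C8-C5 and C5-C9, drawn single in the reactant, gain double-bond character, and C7-C8 and C9-C3 become ring bonds of the arene. Every barrier here is an electronic energy at B3LYP-D3(BJ)/def2-SVP; the structures are the gas-phase ones throughout, and a solvent model is laid on them in single-point calculations; every barrier is taken from the reactant at its lowest located minimum. This step has a barrier of 44.7 kcal/mol in the gas phase and one of 44.5 kcal/mol in a conductor-like polarizable continuum model of toluene, a shift of -0.2 kcal/mol with the change of medium. With 117 steps of this class counted, the barrier shifts by a median of -0.2 kcal/mol, in eight of ten steps by -0.3 kcal/mol to -0.1 kcal/mol; this step is one of the counted; it lies within that span. Turning to a further step of this class, the barrier in the conductor-like model of toluene is estimated as the one in the gas phase less 0.2 kcal/mol; that estimate has a margin of 0.1 kcal/mol, the farthest that the span runs from its median; the margin tells how well the one medium's barrier can stand in for the other's, nothing on the continuum model's accuracy. Put to this step, the rule gives 44.7 kcal/mol less 0.2 kcal/mol, or 44.5 kcal/mol: to the tenth the barrier computed in the conductor-like model of toluene; without the 0.2 kcal/mol of the rule the gap is 0.2 kcal/mol.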